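The reactant `N#Cc1ccoc1` is a furan ring that carries a cyano group. In the labelled form `c1c[c:3]([C:4]#[N:8])[cH:5]o1` the cyano carbon C4 is attached to ring carbon C3, and C4 is triply bonded to the nitrogen N8. The neighbouring ring carbon C5 bears the hydrogen H5 and is itself bonded to the ring oxygen. In the product `C1=C[C:3](=[C:4]=[NH:8])[C-:5]=[O+]1` this hydrogen stands on nitrogen. C5-H5 breaks and N8-H5 forms. As drawn, C4-C3 rises to a double bond, and N8-C4 is a double bond in the product, so that a cumulated chain from C3 through C4 to N8 hangs on the ring. C5 is left with a negative formal charge beside a positively charged oxygen. The atoms C5, C3, C4, N8 and H5 make up the five-membered ring of the transition state. No second molecule takes part.

What would one expect from these structures alone? The forecaster reasoned that the ring would give up its cyclic conjugation once C5 has no hydrogen. It reasoned that the linear cyano group would have to bend toward the migrating hydrogen, and that the hydrogen would have a long way to travel. The forecaster judged the product to be a poorly stabilised ylide, so it expected a strongly uphill step with a very high barrier. On the same grounds the transition state should look like the product. The hydrogen was expected to be largely detached from C5 while its bond to N8 would still be incomplete, so the forecaster thought that the bond to carbon would change ahead of the bond to nitrogen. The forecaster pictured a single hydrogen transfer with no intermediate plateau.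

Following the path calls for two conventions. On energies, unless something else is named, an energy here is an electronic energy at B3LYP-D3(BJ)/def2-SVP in the gas phase, and a barrier is counted from the minimum at the reactant end of the path. On bonding, bond orders are Wiberg bond orders in the IAO basis.

The place to look is the hydrogen between its two partners at the top of the profile. The calculation finds that 45% into the stretch of the path in which the bonds change, the electronic energy at B3LYP-D3(BJ)/def2-SVP in the gas phase stands at 101.1 kcal/mol above the minimum at the reactant end of the path; N8-H5 is 1.17 Å long (bond order 0.57), C5-H5 is 1.90 Å long (0.29). This is also where the saddle point lies: the transition state comes at 45% of the stretch of the path in which the bonds change. The calculation gives a barrier of 101.1 kcal/mol in electronic energy above the minimum at the reactant end of the path at B3LYP-D3(BJ)/def2-SVP in the gas phase. A single-point refinement on the same geometry gives a barrier of 104.0 kcal/mol in electronic energy above the minimum at the reactant end of the path at ωB97M-V/def2-TZVP//B3LYP-D3(BJ)/def2-SVP in the gas phase. On the height, the blind forecast of 85.0 kcal/mol for the barrier in electronic energy above the minimum at the reactant end of the path at B3LYP-D3(BJ)/def2-SVP in the gas phase came out 16.1 kcal/mol too low.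

How do the two bonds to hydrogen share the transfer? By the calculation, C5-H5 reaches half of its change at 33% of the stretch of the path in which the bonds change, and N8-H5 reaches half of its change at 36% of that stretch. On the sequence, the blind forecast that C5-H5 would change before N8-H5 along the path does not hold: along the path C5-H5 and N8-H5 change together. On the position of the saddle point, the forecast that the transition state would be late holds: judged by how far the bond changes have come, the transition state is late.

What remains to inspect is the product end, where the hydrogen settles on nitrogen and C5 is left bare. There the calculation finds that 95% into the stretch of the path in which the bonds change, the electronic energy at B3LYP-D3(BJ)/def2-SVP in the gas phase stands at 95.1 kcal/mol above the minimum at the reactant end of the path; N8-H5 is 1.04 Å long (bond order 0.81), C5-H5 is 2.62 Å long (0.05). On the shape of the profile, the blind forecast that the path would run in one stage holds: along the path the bonds change in one stage.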